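A: The forecaster's first thought went to the ring in this step: `FC(F)([C@](O)(Cc1cc2c([nH]1)cncn2)CC(C)(C)c1[c:3]([cH:2][c:4](F)[cH:5]c1)[O:10][C:11]([CH:9]=[CH2:1])(C)C)F>>C([C@@](Cc1[nH]c2c(c1)ncnc2)(C(F)(F)F)O)C(C)(C)C1=C[CH:5]=[C:4](F)[C@@H:2]([CH2:1][CH:9]=[C:11](C)C)[C:3]1=[O:10]`. The forecaster reasoned that the ring would give up its aromatic character. That loss should be what the barrier has to pay for.

B: What is the step, as drawn?

A: The reaction is the Claisen rearrangement of an allyl aryl ether.

B: Which bonds must change?

A: As drawn, C1-C2 forms and C11-O10 breaks. C9-C11 becomes double and C1-C9 falls to a single bond. O10-C3 becomes double, and the ring of the product is no longer a benzene ring.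

B: What did the forecaster set against the cost to the ring?

A: The forecaster reasoned that the two methyl groups on C11 would stabilise cationic character at that carbon and weaken the carbon-oxygen bond. It expected them to stabilise the new trisubstituted alkene too. The forecaster judged that the two effects of the fluorine on C4 would roughly cancel. It concluded that the barrier should sit under the value for a plain allyl phenyl ether.

B: And the lengths at the transition state?

A: The forecaster reasoned that the tertiary carbon would let C11-O10 stretch far before the new bond is well developed. It expected that bond to be clearly longer than in the parent system. The forecaster thought C1-C2 should be long as well because the ring would resist attack.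

B: Now the calculation. What kind is it?

A: The coordinates and energies come from OrbMol v2, a neural network potential. For the conventions, numbers mean gas-phase electronic energy, counted from the minimum at the start of the path, unless noted. GFN2-xTB provided the Wiberg bond orders.

B: How high is the climb?

A: The calculation arrives at a barrier that comes to 36.4 kcal/mol. The blind guess of 29.0 kcal/mol for the barrier lies 7.4 kcal/mol under the calculated value. The path started from one starting conformer.

B: And the step as a whole?

A: It carries a reaction energy that comes to 6.5 kcal/mol between the path's two minima.

B: What do the ring bonds show at the transition state?

A: The computed structure shows a bond order of 1.44 for O10-C3 at the transition state, a bond order of 1.20 for C3-C2 and a bond order of 1.27 for C2-C4. The ring also shows a bond order of 1.51 for C4-C5.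

B: The allyl side?

A: There the structure has a bond order of 1.53 for C1-C9 and a bond order of 1.38 for C9-C11.

B: Then the bond that breaks.

A: The saddle point shows a bond order of 0.26 for C11-O10. In the calculation we have a C11-O10 length of 1.45 Å at the start of the path, then C11-O10 measuring 2.17 Å at the saddle point. The guess of 2.40 Å for C11-O10 is 0.23 Å longer than the calculated value.

B: And the bond that forms?

A: The computed structure has a bond order of 0.29 for C1-C2. Next to C1-C2 measuring 1.56 Å at the path's product end stands C1-C2 measuring 2.24 Å at the transition state. The forecast of 2.45 Å for C1-C2 is 0.21 Å longer than the calculated value. The potential mimics ωB97M-V with def2-TZVPD. The energy of the saddle point was lowered by three tenths of a kcal/mol, a correction fitted to DFT on like steps.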